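The question is how `CC(=O)O[C:2]1=[CH:5][CH2:9]O[CH2:8]1` goes over to `CC(=O)Oc1ccoc1` and `[H][H]`: which bonds change, where the transition state lies, and how high the barrier is.

Start with what the drawn reactant shows. The ring has five members: C2, C5, C9, the ring oxygen and C8. An acetoxy group sits on C2, joined through its single-bonded oxygen, and C2 carries the ring's one double bond, to C5. C5 bears one hydrogen, and that hydrogen stays in place. C9 stands next to C5 and is bonded to the ring oxygen; it is a saturated carbon, and H9 is one of its two hydrogens. C8 stands next to C2 and is also bonded to the ring oxygen; it is saturated too, and H8 is one of its two hydrogens. The two hydrogens that leave therefore sit on the two carbons that flank the ring oxygen, and the acetoxy group stands next to C8. No bond of the acetoxy group is among those that change.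

Reading both sides of the arrow, H9-H8 is a new bond, while H9-C9 and C8-H8 break. In the drawn product C9-C5 rises to a double bond, C2-C8 rises to a double bond, and C5-C2 drops to a single bond.

As drawn, from left to right, this step is a loss of dihydrogen from a five-membered ring (a 1,4-elimination across the ring).

From these structures one would expect the two hydrogens to leave across the four carbons C8, C2, C5 and C9. The forecaster reasoned that a six-electron suprafacial shift can run through a single transition state. It concluded that the path would have one stage with no intermediate. The forecaster argued that two strong carbon-hydrogen bonds must loosen at once while the contact between the hydrogens is only partly formed. The forecaster expected the new conjugated ring to help, and it expected help from the ring oxygen's lone pair as well. The acetoxy group on C2 should make the emerging ring slightly less rich in electrons. That effect was expected to raise the barrier a little. The forecaster expected the breaking of H9-C9 to run ahead of the formation of H9-H8. The forecaster reasoned that the hydrogens must be pulled toward each other before they bond. The transition state should be central, and the hydrogen molecule should still be unreleased there.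

Now to the calculation. Unless something else is named, an energy here is an electronic energy at B3LYP-D3(BJ)/def2-SVP in the gas phase, and a barrier is counted from the minimum at the reactant end of the path. Likewise, by bond order is meant the Wiberg bond order in the IAO basis.

The atoms to watch along the path are H9, H8, C8 and C9. 28% into the stretch of the path in which the bonds change, the electronic energy at B3LYP-D3(BJ)/def2-SVP in the gas phase stands at 48.9 kcal/mol above the minimum at the reactant end of the path; H9-H8 is 1.21 Å long (bond order 0.26), H9-C9 is 1.41 Å long (0.62), C8-H8 is 1.41 Å long (0.62).

Where does the transition state lie? The transition state comes at 37% of the stretch of the path in which the bonds change. The blind forecast that the transition state would be central holds: judged by how far the bond changes have come, the transition state is central.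

How high is that saddle point? The calculated climb comes to a 51.9 kcal/mol barrier in electronic energy above the minimum at the reactant end of the path at B3LYP-D3(BJ)/def2-SVP in the gas phase. The same saddle point also carries a 54.9 kcal/mol barrier in electronic energy above the minimum at the reactant end of the path at ωB97M-V/def2-TZVP//B3LYP-D3(BJ)/def2-SVP in the gas phase. On the height of the barrier, the blind forecast of 44.0 kcal/mol for the barrier in electronic energy above the minimum at the reactant end of the path at B3LYP-D3(BJ)/def2-SVP in the gas phase lies 7.9 kcal/mol under the calculated value.

Do the two carbon-hydrogen bonds change together or one after the other? Along the path H9-C9 and C8-H8 change together, and H9-C9 and C8-H8 are about equally far along at the transition state.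

What of H9, which stands between its old partner and its new one? The blind forecast that H9-C9 would change before H9-H8 along the path has the numbers leaning in its favour: the bond orders put H9-C9 ahead, though not by enough on every measure for a firm call.

Next comes the shape of the path as a whole. The forecast that the path would run in one stage holds: the path has a single stage.

Beyond the saddle point the same four atoms remain the ones to inspect. 72% into the stretch of the path in which the bonds change, the electronic energy at B3LYP-D3(BJ)/def2-SVP in the gas phase stands at 36.9 kcal/mol above the minimum at the reactant end of the path; H9-H8 is 0.79 Å long (bond order 0.84), H9-C9 is 1.88 Å long (0.11), C8-H8 is 1.87 Å long (0.11).

The point at 72% of that stretch is not the path's end: its energy stands 24.1 kcal/mol above the minimum at the product end of the path. The step has a reaction energy of 12.8 kcal/mol in electronic energy between the minima at the two ends of the path at B3LYP-D3(BJ)/def2-SVP in the gas phase.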